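`[Rh+2:6]<-1<-2<-3<-4(<-[n:3]5c(ccc6c5n(CC)cc(c6=O)C(=O)O)-c5c(n[nH][cH:4]5)C)(<-[cH]5[cH]1[cH]2[cH-]3[cH]45)[O:1]C(C)=[O:5]`

On both sides of the step, the naphthyridone sits on Rh6 through N3, and the acetate unit carrying O1 and O5 stays on the same metal through O1. The step reads as follows: `[Rh+2:6]<-1<-2<-3<-4(<-[n:3]5c(ccc6c5n(CC)cc(c6=O)C(=O)O)-c5c(n[nH][cH:4]5)C)(<-[cH]5[cH]1[cH]2[cH-]3[cH]45)[O:1]C(C)=[O:5]>>[Rh+2:6]<-1<-2<-3<-4<-5(<-[O:1]=C([OH:5])C)(<-[cH]6[cH]1[cH]4[cH]3[cH-]26)[c:4]1[nH]nc(c1-c1ccc2c(c(cn(c2[n:3]15)CC)C(O)=O)=O)C`

An arrow shows a ligand atom that lends electrons to the metal, and neighbouring carbons with arrows are held side-on as one unit. In the starting complex Rh6 bears cyclopentadienyl and acetate. The neural network potential OrbMol v2 yielded the geometries and energies. O1 links the acetate to Rh6, whereas O5 is its carbonyl oxygen, attached to carbon alone. The pyrazole carbon C4 carries H4 and lies beside the ring nitrogen bearing hydrogen, and the pyrazole ring is attached to the carbon next to N3. The system carries one positive charge, with no counterion. What happens here is a carbon-hydrogen cleavage at rhodium in which a bound carboxylate takes the hydrogen. As drawn, Rh6-C4 and H4-O5 form, and C4-H4 breaks. This is a single step of the cycle, from a complex treated as formed.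

The forecast saw the drawing, the type of step and a note on the start, and no number. It read O5 as ready to take H4 in a concerted transfer, with C4 approaching the cationic metal side-on and a metallacycle closing through Rh6, N3, the bridging carbons and C4. The small unsubstituted cyclopentadienyl ring left the metal open, the positive charge made it electrophilic, and the neighbouring pyrazole nitrogen bearing hydrogen made H4 fairly acidic and promised a strong metal-carbon bond. Against this stood the aryl rings, which had to twist toward coplanarity, the ethyl group crowding the metal and the cyclopentadienyl ring, and the pyrazole methyl pressing on the pyridine ring. The forecaster therefore settled on a moderate barrier, a little above that of an unhindered case. For the energy change it weighed the new metal-carbon bond and the bound acetic acid against the lost metal-acetate bond, and it let ring strain tip the balance slightly uphill. At the transition state it placed the hydrogen about midway in its transfer, somewhat early because C4 was acidic.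

OrbMol v2 was fitted to ωB97M-V/def2-TZVPD, and a small network taught at this level on like steps corrected the electronic energies. The electronic energies contain no zero-point energy, while a hydrogen moves in this step. Values are gas-phase electronic energy, measured from the first minimum. The computation shows a barrier that comes to 11.2 kcal/mol and an activation barrier of 19.9 kcal/mol for the way back. One initial conformer stands behind the barrier. The barrier starts from the form with one free carboxylate arm, not from the chelate. The guess for the barrier, 18.0 kcal/mol, came out 6.8 kcal/mol too high. Counted from the start, the final form is 8.7 kcal/mol lower. The guess of 2.0 kcal/mol for the end minus the start was 10.7 kcal/mol too high.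

The geometry follows the new metal-carbon contact first. Rh6-C4 measures 2.19 Å in the transition structure, against 2.69 Å in the first minimum and 1.99 Å in the second minimum. The guess for Rh6-C4 in the transition structure, 2.26 Å, ended up 0.07 Å too long. The moving hydrogen comes next. C4-H4 passes from 1.08 Å in the first minimum to 1.28 Å in the transition state. For C4-H4 at the saddle point the guess was 1.34 Å, 0.06 Å too long. At the transition state H4-O5 is 1.33 Å, in the second minimum 0.98 Å. The angle C4-H4-O5 is 176° at the saddle point. The ligands that stay on the metal complete the picture. Rh6-O1 is 2.04 Å in the first minimum, 2.08 Å in the transition state and 2.16 Å in the second minimum. Rh6-N3 measures 2.20 Å in the transition structure, against 2.16 Å in the first minimum and 2.19 Å in the second minimum. At the transition state the angle N3-Rh6-C4 is 77°, in the second minimum 78°. At the transition state the angle O1-Rh6-C4 comes to 93°.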